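I look first at what forms and what breaks. `[Pd:2]([C@@H:1]([CH2:3]c1cn(c(=O)cc1)-c1cccc(Cl)c1)C(=O)OC)(<-[P:4](C(C)C)(C(C)C)C(C)C)[Br:5]>>[PdH:2]<-1([Br:5])(<-[P:4](C(C)C)(C(C)C)C(C)C)<-[CH:1](C(=O)OC)=[CH:3]1c1cn(-c2cccc(Cl)c2)c(cc1)=O` By the drawing, Pd2-H3 forms, and C3-H3 breaks; C3 joins Pd2 as part of the bound alkene. The step is the loss of a beta hydrogen from a palladium alkyl to the metal. On C1 I see a methyl ester. On C3 I see a pyridone ring, attached through a ring carbon, and its nitrogen carries a chlorophenyl group. Now I read the metal. At the start Pd2 bears triisopropylphosphine and bromide. The drawing omits it, but at the start H3 and C3 are already held by Pd2, an agostic contact. This is one step of the cycle, from a complex treated as formed. I keep that frame in mind. A neural network potential named OrbMol v2 gave coordinates and energies.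

The forecaster had the drawing, the kind of step and a note on the starting form, and no number. It read a neutral, T-shaped palladium alkyl whose remaining site was taken by the agostic contact, with H3 already near the metal, C3-H3 already weakened and no ligand needing to leave. It judged C1 opposite the strongly donating phosphine an unhappy pairing that destabilised the start, and it found the site opposite the weak donor bromide comfortable for the hydride. The ester on C1 made the alkene electron-poor and a good acceptor of back-donation, the aryl-bearing pyridone on C3 conjugated with the new double bond, and the phosphine, opposite the alkene, crowded it only modestly. Against all this it set the trade of a carbon-hydrogen bond for a metal-hydride bond and a side-on hold, with the agostic stabilisation lost, and it called the step slightly uphill with a low barrier. At the saddle it pictured a product-like metal, with Pd2-H3 almost fully formed and C3-H3 substantially stretched.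

Now I open the calculation. OrbMol v2 imitates ωB97M-V/def2-TZVPD; a small network trained at that level on similar steps corrected its electronic energies. I take the energies first. The measure is gas-phase electronic energy, from the starting minimum. I get a barrier of 1.3 kcal/mol. One starting conformer underlies the barrier. The forecast of 6.5 kcal/mol for the barrier was 5.2 kcal/mol too high. The end lies 2.1 kcal/mol below the start. The guess for end minus start, 2.5 kcal/mol, proved 4.6 kcal/mol too high. I note the limits of these figures. In one direction, forward or back, the barrier lies near the method's error. Electronic energies contain no zero-point energy, and a hydrogen moves in this step.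

Then I follow the moving hydrogen. C3-H3 is 1.23 Å at the start and 1.65 Å at the transition state. The guess of 1.48 Å for C3-H3 at the transition state turned out 0.17 Å too short. Pd2-H3 runs from 1.56 Å in the transition structure to 1.53 Å at the end. The guess for Pd2-H3 at the saddle, 1.62 Å, turned out 0.06 Å too long. I turn to the carbons. Pd2-C3 is 2.26 Å at the start and 2.25 Å in the transition state. At the transition state Pd2-C1 stands at 2.15 Å; it is 2.06 Å at the start and 2.26 Å at the end. At the saddle point C1-C3 is 1.41 Å; it is 1.48 Å at the start and 1.37 Å at the end. I check the ligands. Pd2-P4 passes from 2.34 Å at the start to 2.30 Å at the transition state and to 2.26 Å at the end. Pd2-Br5 passes from 2.44 Å at the start to 2.49 Å in the transition structure and to 2.53 Å at the end. I finish with the arrangement. At the start C1 stands across Pd2 from P4, at the end the former H3 from Br5; forms with the ligands rearranged were not computed. The bound alkene ends with its two groups on opposite sides of the double bond.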